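`C1CC1[S-:2].C[S:4][S:6]C1OCCO1`

How long are the two bonds at S6 at the transition state of the step `C1CC1[S-:2].C[S:4][S:6]C1OCCO1>>C1COC([S:6][S:2]C2CC2)O1.C[S-:4]`, and how high is the barrier?

The step drawn here, read from left to right, is a thiol-disulfide exchange, in which a thiolate attacks one sulfur of a disulfide and the other sulfur leaves as a thiolate. This calculation treats one thiolate anion and one disulfide in a continuum model of the solvent, with no explicit solvent molecule and with no thiol or added base.

The answer starts from the structures. Partner A is `[S-:2]C1CC1`, which bears S2, and partner B is `C[S:4][S:6]C1OCCO1`, which bears S4 and S6. Partner A is built on a three-membered carbon ring. Partner B carries a methyl group at one end and, at the other, a five-membered ring with two oxygen atoms, joined through the ring carbon that stands between those oxygens. S2 bears the formal negative charge, S4 is bonded to the methyl group, and S6 is bonded to that ring carbon. S2-S6 forms and S6-S4 breaks, so S6 changes its sulfur partner. Which partner gives up electrons, and what does it cost to bend each one into shape?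

Take the geometry next. The two ends of the path have S6-S4 measuring 2.09 Å at the reactant end of the path and S2-S6 measuring 2.10 Å at the product end of the path. Between them, the optimised saddle point has lengths of 2.58 Å for S2-S6 and 2.42 Å for S6-S4 at the transition state.

Charges are IAO charges and bond orders are Wiberg bond orders in the IAO basis, at B3LYP-D3(BJ)/ma-def2-SVP (with p functions on hydrogen). How far have the two bonds come at this point? The structure shows a bond order of 0.42 for S2-S6 at the transition state and a bond order of 0.57 for S6-S4. The two forming and breaking bonds have made 43% of their change in bond order on average. This is a central transition state.

Now the electrons. Partner A has given up 0.48 e of charge at the transition state, and partner B has taken up 0.48 e of charge at the transition state. On the attacking sulfur, the charges are -0.87 e on S2 at the reactant end of the path and -0.44 e on S2 at the transition state. On the departing sulfur, they are 0.00 e on S4 at the reactant end of the path and -0.35 e on S4 at the transition state. Among the frontier orbitals of the two partners, the gap from the HOMO of partner A to the LUMO of partner B at B3LYP-D3(BJ)/ma-def2-SVP (with p functions on hydrogen), 3.9 eV, is smaller than the gap from the HOMO of partner B to the LUMO of partner A at B3LYP-D3(BJ)/ma-def2-SVP (with p functions on hydrogen), 7.2 eV.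

How high is the climb? Unless something else is named, barriers are counted from the separated molecules and given in enthalpy, in a conductor-like polarizable continuum model of water, at PBE0-D3(BJ)/def2-TZVP//B3LYP-D3(BJ)/ma-def2-SVP (with p functions on hydrogen); the geometries were optimised in that medium too. The calculation gives a barrier of 6.4 kcal/mol at PBE0-D3(BJ)/def2-TZVP//B3LYP-D3(BJ)/ma-def2-SVP (with p functions on hydrogen) in a conductor-like polarizable continuum model of water, in enthalpy, above the separated molecules.

What does it cost, in electronic energy, to bend each partner into shape, and what is the interaction between them? The 0.2 kcal/mol of electronic energy to distort partner A, the 15.6 kcal/mol of electronic energy to distort partner B and the electronic interaction energy of -13.0 kcal/mol between them add up to the barrier of 2.8 kcal/mol in electronic energy above the separated molecules at B3LYP-D3(BJ)/ma-def2-SVP (with p functions on hydrogen) in a conductor-like polarizable continuum model of water.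

Where does the step end? Its two sides stand apart by a reaction energy of 0.8 kcal/mol at PBE0-D3(BJ)/def2-TZVP//B3LYP-D3(BJ)/ma-def2-SVP (with p functions on hydrogen) in a conductor-like polarizable continuum model of water, in enthalpy, between the separate, relaxed molecules of the two sides.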